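A carbonyl carbon and a diazo carbon stand side by side in the reactant, and the step as drawn is `N#Cc1ccc(C[CH2:2][C:4](=O)[CH:6]=[N+:9]=[N-:1])cc1>>N#Cc1ccc(C[CH2:2][CH:6]=[C:4]=O)cc1.[N:9]#[N:1]`.

As drawn, from left to right, this step is a Wolff rearrangement.

What sits on each reacting atom? C4 is the carbonyl carbon: it bears the oxygen by a double bond, with C2 on one side and C6 on the other. C6 bears one hydrogen and is joined to N9 by a double bond. N9 carries a formal positive charge, and N1, the end atom of the diazo group, carries a formal negative charge. C2 is a methylene carbon. Its other neighbour is a second methylene group, which links the chain to a six-membered benzene ring, and that ring has a cyano group para to the chain. Neither the ring nor the cyano group has a bond on the list of changes.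

What happens at the nitrogen atoms? C6-N9 breaks, and N9 and N1 depart as a neutral molecule of dinitrogen, `[N:9]#[N:1]`. N9-N1 rises to a triple bond, and the two formal charges are gone.

What happens along the carbon atoms? C2-C4 breaks and C2-C6 forms, with C2 keeping its two hydrogens and the chain that leads to the ring. C4-C6 rises to a double bond.

What is new in the organic product? C4 now has two neighbours, C6 and the oxygen, with a double bond to each, and C6 bears C2 and its hydrogen: the product is the ketene `N#Cc1ccc(CCC=C=O)cc1`.

Both barriers count from the reactant at its lowest located minimum, at B3LYP-D3(BJ)/def2-SVP in the gas phase, with geometries and harmonic frequencies of that level; in this class one molecule passes through the saddle point.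

Vibrations keep half a quantum each even at absolute zero: the zero-point energy; its change on the way to the saddle point goes into the barrier.

43.9 kcal/mol in electronic energy, 40.2 kcal/mol with zero-point energy: a correction of -3.7 kcal/mol.

104 reactions counted for the class: a median correction of -3.6 kcal/mol, four in five between -3.9 kcal/mol and -3.3 kcal/mol.

A margin of 0.3 kcal/mol around the electronic barrier less 3.6 kcal/mol took in at least four in five of these reactions: keep it for a further reaction.

Here: 43.9 kcal/mol less 3.6 kcal/mol leaves 40.3 kcal/mol, against 40.2 kcal/mol computed: 0.1 kcal/mol apart, inside the margin. With the geometries unchanged, a better level, ωB97M-V/def2-TZVP, gives this step an electronic barrier of 33.5 kcal/mol.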